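One bond has to form and two have to break in `N#Cc1ccc([C:7]2([N+:1](=[O:4])[O-:8])CC[CH2:6]2)cc1>>N#Cc1ccc([C:7]2=[CH:6]CC2)cc1.[N:1](=[O:4])[OH:8]`. H6-O8 forms. H6-C6 breaks. C7-N1 breaks. C6-C7 rises to a double bond.

I check the connections next. O8 is bonded to N1, N1 to C7, and C7 to C6, which carries H6. So the atoms that change their bonds form one chain from O8 to H6. The reactant holds a four-membered carbon ring and a benzene ring with a cyano group. The product on the left of the plus sign keeps both rings. The step drawn here, read from left to right, is a five-centre loss of nitrous acid from a nitroalkane.

Now I put my questions down. How high is the saddle point of this step? How does that height move as I go from one kind of energy to the next? From which zero do I count it? Where does the step end?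

I need a convention before any energy. What follows is electronic energy at ωB97M-V/def2-TZVP on geometries from B3LYP-D3(BJ)/def2-SVP in the gas phase, with each barrier counted from the reactant at its lowest located minimum, wherever nothing else is named.

I begin with the bare electronic energy. The calculation finds a 47.1 kcal/mol barrier above the reactant at its lowest located minimum, in electronic energy at ωB97M-V/def2-TZVP//B3LYP-D3(BJ)/def2-SVP in the gas phase.

Zero-point energy is the vibrational energy that a molecule keeps even in its lowest vibrational state. I bring it in and get a 42.1 kcal/mol barrier above the reactant at its lowest located minimum, in electronic energy with zero-point energy at ωB97M-V/def2-TZVP//B3LYP-D3(BJ)/def2-SVP in the gas phase.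

Enthalpy is my next stop, and here I write down a 42.3 kcal/mol barrier above the reactant at its lowest located minimum, in enthalpy at ωB97M-V/def2-TZVP//B3LYP-D3(BJ)/def2-SVP in the gas phase. Free energy comes next, with a 42.0 kcal/mol barrier above the reactant at its lowest located minimum, in free energy (harmonic, 1 atm) at ωB97M-V/def2-TZVP//B3LYP-D3(BJ)/def2-SVP in the gas phase for the step. Now I turn to the low modes, and the step shows a 41.8 kcal/mol barrier above the reactant at its lowest located minimum, in free energy (low modes after Grimme, 1 atm) at ωB97M-V/def2-TZVP//B3LYP-D3(BJ)/def2-SVP in the gas phase.

The standard state is the final setting I go through. For the harmonic treatment I note a 42.0 kcal/mol barrier above the reactant at its lowest located minimum, in free energy (harmonic, 1 M) at ωB97M-V/def2-TZVP//B3LYP-D3(BJ)/def2-SVP in the gas phase. For the low modes I note a 41.8 kcal/mol barrier above the reactant at its lowest located minimum, in free energy (low modes after Grimme, 1 M) at ωB97M-V/def2-TZVP//B3LYP-D3(BJ)/def2-SVP in the gas phase.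

That leaves the zero. A single molecule enters this step. So far I have counted from the reactant at its lowest located minimum. The path itself also has a minimum at its reactant end. Back in electronic energy, from that point I write a 47.1 kcal/mol barrier above the minimum at the reactant end of the path, in electronic energy at ωB97M-V/def2-TZVP//B3LYP-D3(BJ)/def2-SVP in the gas phase.

Where does the step lead? The step has a reaction energy that comes to 17.7 kcal/mol between the minima at the two ends of the path, in electronic energy at B3LYP-D3(BJ)/def2-SVP in the gas phase. The path shows a reaction energy that comes to 15.4 kcal/mol between the minima at the two ends of the path, in electronic energy at ωB97M-V/def2-TZVP//B3LYP-D3(BJ)/def2-SVP in the gas phase.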